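`C[C:8]1=[C:1](C=O)[CH2:7][C:4](=O)[O:6][CH2:5]1`

All right, let us start with what stands on the board. We have a six-membered ring with five carbons and one oxygen, O6. O6 is bonded to the carbonyl carbon C4, and the two make up an ester group built into the ring. Next to C4 sits the methylene C7, and next to O6 sits the methylene C5. C7 is bonded to C1, which carries an aldehyde group. C5 is bonded to C8, which carries a methyl group. C1 and C8 are joined by the one carbon-carbon double bond of the ring, so each of these two substituents sits on a ring carbon directly beside a reacting methylene.

We write the step out in full: `C[C:8]1=[C:1](C=O)[CH2:7][C:4](=O)[O:6][CH2:5]1>>C[C:8]([C:1](C=O)=[CH2:7])=[CH2:5].O=[C:4]=[O:6]`. The step drawn here, read from left to right, is a retro-hetero-Diels-Alder loss of carbon dioxide from a 3,6-dihydro-2-pyranone to a diene.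

Now we read the arrow. The bonds C7-C4 and C5-O6 break. C7-C1 rises to a double bond and C8-C5 rises to a double bond, C1-C8 drops to a single bond, and O6-C4 rises to a double bond. What leaves is `O=C=O`, and what stays is the open chain `[CH2:5]=[C:8](C)[C:1](=[CH2:7])C=O`, with the methyl group on C8, the aldehyde group on C1, and methylene ends at C7 and C5.

Let us ask what someone would foresee from these drawings alone. The forecaster reasoned that six electrons would move in a closed loop, so that one transition state should carry both cleavages. The path would then run in one stage. The forecaster reasoned that loosening C5-O6 would let O6 draw charge toward the departing fragment. C5 should gain allylic character from the ring's double bond. The plain carbon-carbon bond C7-C4 was thought to be less inclined to stretch on its own. C5-O6 should therefore change ahead of C7-C4. The forecaster judged that the transition state would be central. The forecaster reasoned that the aldehyde group would stabilize the partial charge at C7 as C7-C4 gave way. The forecaster guessed a figure for the barrier as well.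

Let us now follow the path from the reactant end. The level is B3LYP-D3(BJ)/def2-SVP in the gas phase and the energies are given in electronic energy, unless something else is named; a barrier is counted from the minimum at the reactant end of the path. For the bonds, by bond order is meant the Wiberg bond order in the IAO basis, by charge the IAO charge.

We stop on the climb and look at the two breaking bonds, length and bond order side by side. 49% into the stretch of the path in which the bonds change, the electronic energy at B3LYP-D3(BJ)/def2-SVP in the gas phase stands at 43.4 kcal/mol above the minimum at the reactant end of the path; C7-C4 is 1.73 Å long (bond order 0.67), C5-O6 is 2.15 Å long (0.35).

Where does the transition state lie? In the calculation, the transition state comes at 53% of the stretch of the path in which the bonds change. At that point we read the same two bonds again. 53% into the stretch of the path in which the bonds change, the electronic energy at B3LYP-D3(BJ)/def2-SVP in the gas phase stands at 43.7 kcal/mol above the minimum at the reactant end of the path; C7-C4 is 1.77 Å long (bond order 0.60), C5-O6 is 2.19 Å long (0.28).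

How high is this summit? The calculation puts it at a barrier of 43.7 kcal/mol in electronic energy above the minimum at the reactant end of the path at B3LYP-D3(BJ)/def2-SVP in the gas phase. Beside it stands a barrier of 49.3 kcal/mol in electronic energy above the minimum at the reactant end of the path at ωB97M-V/def2-TZVP//B3LYP-D3(BJ)/def2-SVP in the gas phase. On the height, the blind forecast of 40.0 kcal/mol for the barrier in electronic energy above the minimum at the reactant end of the path at B3LYP-D3(BJ)/def2-SVP in the gas phase lies 3.7 kcal/mol under the calculated value. As for where the saddle point sits, the blind forecast that the transition state would be central holds: judged by how far the bond changes have come, the transition state is central.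

Which of the two breaking bonds goes first? C5-O6 is half changed at 42% of the stretch of the path in which the bonds change, and C7-C4 is half changed at 60% of that stretch. At the transition state, C7-C4 is less advanced than C5-O6. The blind forecast that C5-O6 would change before C7-C4 along the path holds: along the path C5-O6 changes before C7-C4.

Past the summit we keep our eyes on the same two bonds. 73% into the stretch of the path in which the bonds change, the electronic energy at B3LYP-D3(BJ)/def2-SVP in the gas phase stands at 36.8 kcal/mol above the minimum at the reactant end of the path; C7-C4 is 2.01 Å long (bond order 0.29), C5-O6 is 2.33 Å long (0.09). The point at 73% of that stretch is not the path's end: its energy stands 35.8 kcal/mol above the minimum at the product end of the path. The reaction as a whole comes to a 1.0 kcal/mol reaction energy in electronic energy between the minima at the two ends of the path at B3LYP-D3(BJ)/def2-SVP in the gas phase. The blind forecast that the path would run in one stage holds: the path has a single stage.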